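`CC[N+:1](=[CH2:7])[O-:9].C/[CH:8]=[N:4]/C`

Five atoms make up the ring in which the bonds change: C7, N1 and O9 from the one molecule, N4 and C8 from the other. Take nothing about them on trust; read them off the drawing. The reaction as drawn is `CC[N+:1](=[CH2:7])[O-:9].C/[CH:8]=[N:4]/C>>CC[N:1]1[CH2:7][N:4](C)[C@@H:8](C)[O:9]1`. The step drawn here, read from left to right, is a 1,3-dipolar cycloaddition of a nitrone to an imine. Look at the left side. In `[CH2:7]=[N+:1]([O-:9])CC`, N1 carries the ethyl group and the formal positive charge, C7 is the methylene end joined to N1 by a double bond, and O9 carries the formal negative charge. In `C/[CH:8]=[N:4]/C`, C8 carries a methyl group and a hydrogen, N4 carries the other methyl group, and C8 and N4 are joined by a double bond. Now the right side. In `CC[N:1]1[CH2:7][N:4](C)[C@@H:8](C)[O:9]1`, the five atoms are closed into one ring, with N1 bonded to O9 and C7, and with N4 between C7 and C8. Two bonds form, C7-N4 and O9-C8. C7-N1 drops to a single bond, and so does N4-C8. Neither formal charge remains. The transition state taken here is endo. The drawing settles that much and no more.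

The terms of every figure come next: barriers are counted from the complex of the two partners; unless something else is named they are given in electronic energy, in the gas phase, at B3LYP-D3(BJ)/def2-SVP. The charges are IAO charges and the bond orders are of Wiberg's kind, in the IAO basis.

How far apart do C7 and N4 stand, and O9 and C8, near the start? 2% into the stretch of the path in which the bonds change, the electronic energy at B3LYP-D3(BJ)/def2-SVP in the gas phase stands at 8.3 kcal/mol above the complex of the two partners; C7-N4 is 2.70 Å long (bond order 0.04), O9-C8 is 2.52 Å long (0.06).

Where, then, does the transition state lie? The transition state comes at 57% of the stretch of the path in which the bonds change. And how high does it stand? The calculation finds a barrier of 21.6 kcal/mol in electronic energy above the complex of the two partners at B3LYP-D3(BJ)/def2-SVP in the gas phase. Beside it stands a barrier of 22.4 kcal/mol in electronic energy above the complex of the two partners at ωB97M-V/def2-TZVP//B3LYP-D3(BJ)/def2-SVP in the gas phase.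

How far have the bond changes come there? Judged by how far the bond changes have come at the transition state, 44% on average (under 40% early, over 60% late), the transition state is central; the per cent of the stretch says where it lies on the way, which is another measure. Which of the two new bonds has come further at that point? O9-C8 and C7-N4 are about equally far along at the transition state. Do the two new bonds change one after the other? Along the path C7-N4 and O9-C8 change together. The path has a single stage. And where does each one reach the midpoint of its change? C7-N4 reaches half of its change at 61% of the stretch of the path in which the bonds change, and O9-C8 reaches half of its change at 61% of that stretch.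

How long are C7-N4 and O9-C8 on the far side of the transition state? 75% into the stretch of the path in which the bonds change, the electronic energy at B3LYP-D3(BJ)/def2-SVP in the gas phase stands at 15.6 kcal/mol above the complex of the two partners; C7-N4 is 1.81 Å long (bond order 0.70), O9-C8 is 1.80 Å long (0.64).

The point at 75% of that stretch is not the path's end: its energy stands 29.4 kcal/mol above the minimum at the product end of the path. The step has a reaction energy in electronic energy between the minima at the two ends of the path at B3LYP-D3(BJ)/def2-SVP in the gas phase that comes to -13.8 kcal/mol.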